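`c1ccc(C[C@@H:7]2[CH:4]=[CH:3][O:2]2)cc1`

Which bonds have to be made and broken among the labelled atoms O2, C3, C4 and C7 in `c1ccc(C[C@@H:7]2[CH:4]=[CH:3][O:2]2)cc1>>c1ccc(C/[CH:7]=[CH:4]/[CH:3]=[O:2])cc1`? The step drawn here, read from left to right, is a four-electron ring opening of a 2H-oxete.

Look at the left-hand structure, `[CH:3]1=[CH:4][C@@H:7](Cc2ccccc2)[O:2]1`, and walk around its ring with me. What does the ring hold? It holds four atoms: O2, C3, C4 and C7, in that order, with C7 bonded back to O2. C3 and C4 share the one double bond of the ring, and each of them carries one hydrogen. O2 has two single bonds, to C3 and to C7. And C7? It is the one saturated carbon of the ring and a stereocentre as drawn, and it bears one hydrogen and a benzyl group, that is, a methylene carbon joined to a phenyl ring. The benzyl group keeps all its bonds on both sides of the arrow.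

Which bond of the ring is lost? O2-C7 breaks. What becomes of the other three? O2-C3 rises to a double bond. C4-C7 rises to a double bond. C3-C4 drops to a single bond. Does any new pair of atoms become bonded? No: O2-C7 is the only link that disappears, and the other changes all fall on pairs already joined in the ring. Does a hydrogen move? No: C3, C4 and C7 each hold on to theirs, and neither side carries a formal charge.

What is new in `[O:2]=[CH:3]/[CH:4]=[CH:7]/Cc1ccccc1`? It is an open chain with an aldehyde group, in which O2 is the carbonyl oxygen on C3, and a carbon-carbon double bond between C4 and C7, drawn E, with the benzyl group on C7 and the aldehyde carbon on C4.

Counted from the reactant at its lowest located minimum; in this class one molecule passes through the saddle point; all at B3LYP-D3(BJ)/def2-SVP, geometries and harmonic frequencies too, as an ideal gas at 298.15 K and 1 atm. The Gibbs free energy of activation is the electronic barrier plus the changes in zero-point energy and thermal enthalpy, plus the entropy term, which is minus the temperature times the change in entropy. A correction of -2.0 kcal/mol leads from 22.8 kcal/mol in electronic energy to 20.8 kcal/mol in free energy. The entropy term alone comes to -0.3 kcal/mol: a single molecule keeps its translation and nearly all its rotation on the way to the saddle point. 212 reactions of the class are counted: their median correction is -1.9 kcal/mol, and four of five run from -2.6 kcal/mol to -1.0 kcal/mol; here it lies inside that range. Taking 1.9 kcal/mol off the electronic barrier of each of these reactions gave the one in free energy to within 0.9 kcal/mol in at least four cases in five: the margin to keep. For this reaction the median correction gives 20.9 kcal/mol, the computed barrier 20.8 kcal/mol: a gap of 0.1 kcal/mol, inside the margin.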